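Question: for the step `C=[CH:8]/[N:9]=[C:1](/C)[N:6](C)O>>C=[CH:8][N:6](C)O.C[C:1]#[N:9]`, how high is the barrier, how long are the changing bonds at the saddle point, and what does the transition state look like?

The forecaster could see the drawn structures, the bonds that change, and the level and medium of the calculation. It could see no number of the calculation: no length, no bond order, no energy. The reactant is `C=[CH:8]/[N:9]=[C:1](/C)[N:6](C)O`. In it the vinyl carbon C8 is bonded to N9, N9 is doubly bonded to C1, and C1 carries a methyl group and N6, which itself bears a methyl and a hydroxyl group. The products are `C=[CH:8][N:6](C)O` and `C[C:1]#[N:9]`. Set side by side, these pictures say that N6-C8 forms, that C8-N9 breaks and that N6-C1 breaks. The drawn double bond from C1 to N9 in the reactant is the triple bond of the nitrile in the product. The four reacting atoms C1, N6, C8 and N9 make up a ring of four atoms at the transition state.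

The forecaster reasoned that this amounts to a shift of the vinyl group from one nitrogen to the other through a four-membered ring. It thought that a shift of this kind is symmetry-forbidden, and it expected that feature to decide the height of the barrier. The forecaster argued that the lone pair on N6 would help by attacking C8, and that the neighbouring hydroxyl oxygen should make this lone pair a better donor. It also thought that the methyl group on C1 would stabilise the growing nitrile and that the vinyl group could spread out the bond being broken at C8. To the forecaster these helps would bring the barrier down, but it expected the four-centre character to keep the upper hand. The forecaster pictured C8 sitting between the two nitrogens, and it expected a central transition state. It guessed that N6-C1 would be stretched well beyond a single bond, and that N6-C8 would be the somewhat longer of the two.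

The RGD1 data set reports no path followed from this saddle point at a DFT level; it assigned the saddle point to this reaction with a trained classifier. The saddle point and the energies are the set's: electronic energies at B3LYP-D3/TZVP in the gas phase, each side as the set optimised it, each molecule on its own. Ours, at B3LYP-D3(BJ)/def2-SVP on the set's geometries, are the bond orders (Wiberg, IAO basis) and the IAO charges.

Geometry comes before energy. The optimised saddle point has an N6-C8 distance of 1.58 Å at the transition state. On this forming bond, the forecast of 2.05 Å for N6-C8 is 0.47 Å longer than the calculated value. Next to it in the ring, the computed structure shows an N6-C1 distance of 1.55 Å. For the bond from the amidine carbon to the hydroxylamine nitrogen, the forecast of 1.95 Å for N6-C1 is 0.40 Å longer than the calculated value. The third side of the ring is the old bond of the vinyl carbon: C8-N9 at the transition state, 1.97 Å, is longer than N6-C8, 1.58 Å.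

The bond orders say how much of each change is present in this one picture. N6-C8 stands at 71% of its change in bond order at the transition state, and C8-N9 stands at 62% of its change in bond order. N6-C1 stands at 26% of its change in bond order. The fourth side of the ring carries a C1-N9 bond order of 2.06. On average the three forming and breaking bonds stand at 53% of their change in bond order. The blind forecast that the transition state would be central holds: the saddle point is central.

Now the energies. Between the two sides the calculation finds a reaction energy that comes to 4.1 kcal/mol. The back reaction has a reverse barrier of 61.5 kcal/mol above the separate products. In the forward direction the saddle point stands for a barrier above the reactant that comes to 65.6 kcal/mol. Against that number, the blind forecast of 42.0 kcal/mol for the barrier lies 23.6 kcal/mol under the calculated value.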